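`COC(=O)c1cccc([N:3]2[CH2:8][C:6]2(C#N)C#N)c1`

Two cyano groups sit on C6, and C8 beside it carries two hydrogens and no other group. N3 is bonded to both of these carbons and carries a benzene ring, which has an ester group in the meta position. The step as drawn is `COC(=O)c1cccc([N:3]2[CH2:8][C:6]2(C#N)C#N)c1>>COC(=O)c1cccc([N+:3](=[CH2:8])[C-:6](C#N)C#N)c1`.

Which bonds change between the two sides? C6-C8 breaks and N3-C8 rises to a double bond. N3 ends with a formal positive charge and C6 with a formal negative charge, and both cyano groups stay on C6. The step drawn here, read from left to right, is a ring opening of an aziridine to an azomethine ylide.

How high is the saddle point on this path, and where do the two sides lie relative to each other? The saddle point and the minima on both sides were optimised at B3LYP-D3(BJ)/def2-SVP, and every other level in this text is a single point on those structures. Energies are given in electronic energy at B3LYP-D3(BJ)/def2-SVP in the gas phase, unless something else is named, and a barrier is counted from the reactant at its lowest located minimum. The calculation finds a barrier of 24.7 kcal/mol in electronic energy above the reactant at its lowest located minimum at B3LYP-D3(BJ)/def2-SVP in the gas phase. For the two sides it comes to a reaction energy of -0.8 kcal/mol in electronic energy between the separate, relaxed molecules of the two sides at B3LYP-D3(BJ)/def2-SVP in the gas phase.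

What becomes of these numbers at the other levels, taken in turn by name? The first single point yields a barrier of 24.3 kcal/mol in electronic energy above the reactant at its lowest located minimum at B3LYP/def2-SVP//B3LYP-D3(BJ)/def2-SVP in the gas phase. The two sides are separated by a reaction energy of 0.1 kcal/mol in electronic energy between the separate, relaxed molecules of the two sides at B3LYP/def2-SVP//B3LYP-D3(BJ)/def2-SVP in the gas phase. In electronic energy in the gas phase, the change from B3LYP-D3(BJ)/def2-SVP to B3LYP/def2-SVP//B3LYP-D3(BJ)/def2-SVP moves the barrier, counted from the reactant at its lowest located minimum, by 0.4 kcal/mol, which counts as about the same.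

What does a change of basis set do with that same name of functional? On the same structures the saddle point stands at a barrier of 25.8 kcal/mol in electronic energy above the reactant at its lowest located minimum at B3LYP/6-31G(d)//B3LYP-D3(BJ)/def2-SVP in the gas phase. The two sides come out with a reaction energy of 1.5 kcal/mol in electronic energy between the separate, relaxed molecules of the two sides at B3LYP/6-31G(d)//B3LYP-D3(BJ)/def2-SVP in the gas phase. In electronic energy in the gas phase, the change from B3LYP-D3(BJ)/def2-SVP to B3LYP/6-31G(d)//B3LYP-D3(BJ)/def2-SVP raises the barrier, counted from the reactant at its lowest located minimum, by 1.1 kcal/mol.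

And with the functional of the optimisation kept and a different basis set? The next single point has a barrier of 25.3 kcal/mol in electronic energy above the reactant at its lowest located minimum at B3LYP-D3(BJ)/def2-TZVP//B3LYP-D3(BJ)/def2-SVP in the gas phase. The two sides stand at a reaction energy of -1.5 kcal/mol in electronic energy between the separate, relaxed molecules of the two sides at B3LYP-D3(BJ)/def2-TZVP//B3LYP-D3(BJ)/def2-SVP in the gas phase. In electronic energy in the gas phase, the change from B3LYP-D3(BJ)/def2-SVP to B3LYP-D3(BJ)/def2-TZVP//B3LYP-D3(BJ)/def2-SVP moves the barrier, counted from the reactant at its lowest located minimum, by 0.6 kcal/mol, which counts as about the same.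

Two levels remain, each with a different functional on the basis set of the level just named. What does ωB97X-D/def2-TZVP give? This single point has a barrier of 31.2 kcal/mol in electronic energy above the reactant at its lowest located minimum at ωB97X-D/def2-TZVP//B3LYP-D3(BJ)/def2-SVP in the gas phase. The two sides lie at a reaction energy of 5.6 kcal/mol in electronic energy between the separate, relaxed molecules of the two sides at ωB97X-D/def2-TZVP//B3LYP-D3(BJ)/def2-SVP in the gas phase. In electronic energy in the gas phase, the change from B3LYP-D3(BJ)/def2-SVP to ωB97X-D/def2-TZVP//B3LYP-D3(BJ)/def2-SVP raises the barrier, counted from the reactant at its lowest located minimum, by 6.5 kcal/mol.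

What, lastly, does ωB97M-V/def2-TZVP give for the same saddle point? Here the calculation arrives at a barrier of 32.8 kcal/mol in electronic energy above the reactant at its lowest located minimum at ωB97M-V/def2-TZVP//B3LYP-D3(BJ)/def2-SVP in the gas phase. For the two sides there is a reaction energy of 7.3 kcal/mol in electronic energy between the separate, relaxed molecules of the two sides at ωB97M-V/def2-TZVP//B3LYP-D3(BJ)/def2-SVP in the gas phase. In electronic energy in the gas phase, the change from B3LYP-D3(BJ)/def2-SVP to ωB97M-V/def2-TZVP//B3LYP-D3(BJ)/def2-SVP raises the barrier, counted from the reactant at its lowest located minimum, by 8.1 kcal/mol.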